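`C=[C:5](/[CH:3]=[O+:4]\[CH-:6]C)[CH2:9]O`

Student: How high is the barrier when the hydroxymethyl carbon C9 shifts from C5 to C6 in `C=[C:5](/[CH:3]=[O+:4]\[CH-:6]C)[CH2:9]O`, and what does the saddle point look like?

Tutor: Let me begin with what a forecaster thought who saw only the drawn structures. The forecaster reasoned that a reactant drawn with separated charges should sit high in energy in the gas phase. It reasoned that the neutral product should lie much lower. The forecaster thought that the negatively charged C6 would push strongly toward C9, and it thought that the hydroxyl group on C9 would hold the migrating group close to C6. The forecaster also argued that a vinyl group on C5 should ease the loss of C9, but that premise is mistaken: C5 bears no vinyl group and is itself an alkene carbon. From all this it expected a small barrier. It expected an early transition state as well, in which the breaking bond would be stretched only a little and the forming contact would still be long.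

Now read the structures yourself. The labelled reaction is `C=[C:5](/[CH:3]=[O+:4]\[CH-:6]C)[CH2:9]O>>C=[C:5]=[CH:3][O:4][CH:6](C)[CH2:9]O`. In the reactant, C9 is the methylene carbon that bears the hydroxyl group, and it is bonded to C5. C5 is bonded to C3, C3 to O4, and O4 to C6, which is drawn with the negative charge and carries a methyl group. In the product, `C=[C:5]=[CH:3][O:4][CH:6](C)[CH2:9]O`, C9 is bonded to C6. So C6-C9 forms and C9-C5 breaks. C3-C5 rises to a double bond, and C3-O4 drops to a single bond. The reacting atoms C5, C3, O4, C6 and C9 form a ring of five atoms at the transition state.

What are the two distances in that ring? The calculation gives C6-C9 at 2.22 Å and C9-C5 at 2.05 Å at the transition state. To say how much bonding these distances hold, a convention is needed: the bond orders are of Wiberg's kind, in the IAO basis and the charges are IAO charges, at B3LYP-D3(BJ)/def2-SVP on the data set's geometries. With it, the calculation gives a bond order of 0.42 for C6-C9 at the transition state and a bond order of 0.45 for C9-C5. On how far each has come: C6-C9 has made 42% of its change in bond order, and C9-C5 has made 54% of its change in bond order. For the pair, the two forming and breaking bonds have made 48% of their change in bond order on average. The calculation also gives a synchronicity of 0.87 at the transition state. Two of the bonds of the chain that keep their atoms show a bond order of 1.10 for C6-O4 at the transition state and a bond order of 1.54 for C3-C5. The charges at the three carbon atoms come out as C6 with a charge of 0.02 e, C9 with a charge of -0.07 e and C5 with a charge of -0.04 e.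

Now your question about the height. A word on conventions: energies are given in electronic energy at B3LYP-D3/TZVP in the gas phase, unless something else is named, and a barrier is counted from the reactant as the data set optimised it on its own. The energies are the RGD1 data set's own, at B3LYP-D3/TZVP; the set assigned the saddle point to this reaction with a trained classifier and reports no path followed from it at a DFT level; bond orders and charges are ours, at B3LYP-D3(BJ)/def2-SVP on the data set's geometries. For the shift of C9, the calculation gives a 45.6 kcal/mol barrier in electronic energy at B3LYP-D3/TZVP in the gas phase (above the reactant as the data set optimised it on its own). Between the two sides it gives a reaction energy of -29.0 kcal/mol in electronic energy at B3LYP-D3/TZVP in the gas phase (between the molecules of the two sides, each as the data set optimised it on its own). For the way back it gives a 74.7 kcal/mol reverse barrier in electronic energy at B3LYP-D3/TZVP in the gas phase (above the product as the data set optimised it on its own).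

That leaves the four guesses, one by one. On the height: the blind forecast of 9.0 kcal/mol for the barrier in electronic energy at B3LYP-D3/TZVP in the gas phase (above the reactant as the data set optimised it on its own) came out 36.6 kcal/mol too low. On the look of the saddle point: the blind forecast that the transition state would be early does not hold: the saddle point is central. On the forming bond: the blind forecast of 2.35 Å for C6-C9 at the transition state came out 0.13 Å too long, which counts as a hit. On the breaking bond: the forecast of 1.85 Å for C9-C5 came out 0.20 Å too short.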